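Six atoms make up the ring in which the bonds change, and the reaction as drawn names the carbons among them: `C[C:9]#[C:6][CH:2]=[CH2:8].N=[CH2:3]>>[H]/N=[CH:3]\[C:9](C)=[C:6]=[CH:2][CH3:8]`. Going round the ring, one passes from C3 to H3, on to C8, C2 and C6, then to C9, and back to C3. Of these atoms, `[CH2:3]=N` brings C3 with H3 on it, and `[CH2:8]=[CH:2][C:6]#[C:9]C` brings the chain of the other four, with C8 as its methylene end and a methyl group on C9.

What can be read off the drawing alone? Two bonds form and one breaks: C8-H3 forms, C3-C9 forms, and C3-H3 breaks. H3 thus passes from C3 to C8, and C3 becomes attached to C9. Three other bonds in the ring change as well. C8-C2 drops to a single bond, C2-C6 rises to a double bond, and C9-C6 is drawn triple on the left and double on the right. The product side therefore carries two adjacent double bonds around C6. The carbon-nitrogen double bond is drawn on both sides of the arrow.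

The drawing settles the connections and leaves the rest open. How high is the barrier to this change? Where on the path does the transition state lie? Do the bonds change together or one after the other? And how do the two ends of the path compare in energy?

Each of these questions calls for a convention. Energies are given in electronic energy at B3LYP-D3(BJ)/def2-SVP in the gas phase, unless something else is named, and a barrier is counted from the complex of the two partners. By bond order is meant the Wiberg bond order in the IAO basis.

What is there to look at in the molecule? Three distances in the ring: C8-H3, C3-C9 and C3-H3. In the calculation, at 4% of the stretch of the path in which the bonds change the electronic energy at B3LYP-D3(BJ)/def2-SVP in the gas phase is 25.7 kcal/mol above the complex of the two partners, with C8-H3 at 1.99 Å (bond order 0.04), C3-C9 at 2.35 Å (0.08), C3-H3 at 1.09 Å (0.90).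

The next place to inspect is the highest point of the profile. What do the same three bonds show there? At 53% of that stretch the energy is 53.7 kcal/mol, with C8-H3 at 1.49 Å (bond order 0.40), C3-C9 at 1.92 Å (0.51), C3-H3 at 1.34 Å (0.53).

At 53% of that stretch the path is not yet at its end: the energy there lies 82.5 kcal/mol above the minimum at the product end of the path. The calculation gives a reaction energy of -28.8 kcal/mol in electronic energy between the minima at the two ends of the path at B3LYP-D3(BJ)/def2-SVP in the gas phase.

How high is the highest point of the profile, counted as a barrier? The climb comes out as a barrier in electronic energy above the complex of the two partners at B3LYP-D3(BJ)/def2-SVP in the gas phase that comes to 53.7 kcal/mol. Right beside it stands a barrier in electronic energy above the complex of the two partners at ωB97M-V/def2-TZVP//B3LYP-D3(BJ)/def2-SVP in the gas phase that comes to 60.6 kcal/mol.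

Where in the stretch does the transition state lie? The transition state comes at 53% of the stretch of the path in which the bonds change, and judged by how far the bond changes have come, the transition state is central. What is the form of the profile? The path runs in one stage.

Now the question of together or in sequence. Each of the three bonds has its own mark for this: C8-H3 reaches half of its change at 55% of the stretch of the path in which the bonds change, C3-C9 reaches half of its change at 53% of that stretch, and C3-H3 reaches half of its change at 55% of that stretch. The two bonds to H3 can also be compared directly: C3-H3 and C8-H3 are about equally far along at the transition state.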